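What the forecaster could see was the drawn change and nothing more: the ring alcohol `C1OC[C@@H:7]([OH:8])[CH2:2]1` going over to the open-chain aldehyde `C(OC[CH:7]=[O:8])[CH3:2]`, the list of bonds that change, and the method to be used. What it could not see was any energy, any length, any bond order from the calculation.

The drawing itself says this. The starting material is a five-membered ring with one ether oxygen, and the hydroxyl group sits on C7. H8 is bonded to O8, and C2 is the ring neighbour of C7. In the step O8-H8 breaks, C7-C2 breaks, and C2-H8 forms, so the ring opens and C2 ends as a methyl carbon. O8-C7 rises to a double bond. The reacting atoms O8, C7, C2 and H8 close a ring of four atoms at the transition state.

From that four-membered arrangement the forecaster reasoned that the hydrogen would have to travel between two atoms that are themselves moving apart. It thought that such a shift should carry a very high barrier, since two bonds are given up while the new bond to hydrogen and the carbonyl are only being made. The forecaster judged that the ether oxygen would give little help, because it was thought to stand apart from both breaking bonds. It expected the opening of the ring to take something off the barrier. For the geometry the forecaster pictured a compact saddle point, where both breaking bonds would be stretched but not yet gone. On the position it concluded that the transition state should lie in the middle of the path.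

Now to what the optimised structures have. At the start the hydroxyl bond shows an O8-H8 distance of 0.97 Å at the reactant end of the path, and at the saddle point the calculation finds an O8-H8 distance of 1.33 Å at the transition state. The forecast of 1.25 Å for O8-H8 was 0.08 Å too short, which counts as a hit. The ring bond starts with a C7-C2 distance of 1.54 Å at the reactant end of the path and the saddle point has a C7-C2 distance of 2.00 Å at the transition state. For this carbon-carbon length, the forecast of 2.10 Å for C7-C2 was 0.10 Å too long, which counts as a hit. The new bond to hydrogen stands at a C2-H8 distance of 1.40 Å.

How far along is each bond? A word on the measure: the bond orders are of Wiberg's kind, in the IAO basis and the charges are IAO charges, at B3LYP-D3(BJ)/def2-SVP. By that measure O8-H8 has covered 73% of the way to its product bond order at the transition state, and C7-C2 has covered 56% of the way to its product bond order. For the forming bond, C2-H8 has covered 29% of the way to its product bond order. On average the three forming and breaking bonds stand at 52% of their change in bond order. As to where the saddle point lies, the blind forecast that the transition state would be central holds: the transition state is central.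

That leaves the height of the climb. The convention is this: unless something else is named, an energy here is an electronic energy at ωB97M-V/def2-TZVP on geometries from B3LYP-D3(BJ)/def2-SVP in the gas phase, and a barrier is counted from the minimum at the reactant end of the path. The ring opening comes with a 10.2 kcal/mol reaction energy in electronic energy between the minima at the two ends of the path at ωB97M-V/def2-TZVP//B3LYP-D3(BJ)/def2-SVP in the gas phase. The computed saddle point lies at a barrier of 88.1 kcal/mol in electronic energy above the minimum at the reactant end of the path at ωB97M-V/def2-TZVP//B3LYP-D3(BJ)/def2-SVP in the gas phase. The blind forecast of 78.0 kcal/mol for the barrier in electronic energy above the minimum at the reactant end of the path at ωB97M-V/def2-TZVP//B3LYP-D3(BJ)/def2-SVP in the gas phase was 10.1 kcal/mol too low.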